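`Fc1c(F)c(F)c(N=[C:9]=[N:2]c2c(F)c(F)c(F)c(F)c2F)c(F)c1F.[O:7]=[CH:4][OH:1]`

The bonds N2-H1, C9-O7 and O1-H1 are the ones to be made or broken in `Fc1c(F)c(F)c(N=[C:9]=[N:2]c2c(F)c(F)c(F)c(F)c2F)c(F)c1F.[O:7]=[CH:4][OH:1]>>Fc1c(F)c(F)c(/N=[C:9](/[NH:2]c2c(F)c(F)c(F)c(F)c2F)[O:7][CH:4]=[O:1])c(F)c1F`. The step drawn here, read from left to right, is an addition of a carboxylic acid to a carbodiimide over a ring of six, giving the O-acylisourea.

What are the two molecules on the left? One is the carbodiimide `Fc1c(F)c(F)c(N=[C:9]=[N:2]c2c(F)c(F)c(F)c(F)c2F)c(F)c1F`. Its central carbon C9 is double-bonded to N2 and to a second nitrogen that carries no label. Each of these nitrogens bears a pentafluorophenyl ring, a ring of six carbons with five fluorine atoms on it. The other molecule is formic acid, `[O:7]=[CH:4][OH:1]`. Its carbon C4 carries one hydrogen, the doubly bonded O7 and the hydroxyl oxygen O1, and H1 is bonded to O1.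

What stands on the right? A single molecule, `[O:1]=[CH:4][O:7]/[C:9](=N\c1c(F)c(F)c(F)c(F)c1F)[NH:2]c1c(F)c(F)c(F)c(F)c1F`. Its carbon C9 carries three neighbours, all of them heteroatoms: N2, O7 and the unlabelled nitrogen, the last through a double bond. N2 carries the former H1, C9 and its ring.

Which bonds are new, and which are gone? C9-O7 forms, joining the two molecules through the doubly bonded oxygen of the acid. H1 passes from O1 to N2: O1-H1 breaks and N2-H1 forms.

What happens to the bonds that stay in place? N2-C9 drops to a single bond. In the acid part, O7-C4 drops to a single bond and C4-O1 rises to a double bond. O7 now bridges C4 and C9, and O1 is a terminal oxygen on C4, which still bears its hydrogen.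

Electronic energies in the gas phase are used throughout; the geometries come from B3LYP-D3(BJ)/def2-SVP and stay the same at both levels; reaction energies are differences between the separate, relaxed molecules of the two sides. At B3LYP-D3(BJ)/def2-SVP this step's reaction energy is -18.4 kcal/mol; at B3LYP-D3(BJ)/def2-TZVP it is -12.3 kcal/mol; the shift is +6.1 kcal/mol. Over 71 counted steps of this class, the shift has a median of +6.5 kcal/mol, eight of ten from +6.1 kcal/mol to +7.3 kcal/mol; this step is among those counted and lies at the lower end of that span. For a further step of this class, the class's rule gives that step's reaction energy at B3LYP-D3(BJ)/def2-TZVP as the one at B3LYP-D3(BJ)/def2-SVP plus 6.5 kcal/mol, usually to within 0.8 kcal/mol, as far as that span reaches from the median; what the margin covers is the shift's spread among the counted steps, not the error of either level. Worked on this step, -18.4 kcal/mol plus 6.5 kcal/mol makes -11.9 kcal/mol; at B3LYP-D3(BJ)/def2-TZVP the calculation gives -12.3 kcal/mol, 0.4 kcal/mol away, inside the margin; if the 6.5 kcal/mol is left out, the gap comes to 6.1 kcal/mol.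

How often such an estimate holds was counted on some computed cases of the class; for further cases it may hold less often.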